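Look at the drawing with me and read the groups around the reacting atoms: `C[CH2:7][OH:3].C[C:6](CC1OCCO1)=[O:1]>>C[CH:7]=[O:3].C[C@@H:6](CC1OCCO1)[OH:1]`. On the left, C7 carries a methyl group, the oxygen O3 with its H3, and H7. C6 is double-bonded to O1 and carries a methyl group and a methylene group. That methylene group bears a five-membered ring with two oxygens. What has to change? H7-C7 breaks and O3-H3 breaks. H7-C6 forms and H3-O1 forms. C7-O3 rises to a double bond and C6-O1 drops to a single bond.

As drawn, from left to right, this step is an uncatalysed transfer of two hydrogens from an alcohol to a carbonyl group.

What would you expect from the drawing alone? The forecaster pictured H3 and H7 moving in one concerted step through a cyclic arrangement. The forecaster reasoned that the carbonyl group would need strong polarisation with no metal or acid to help. It reasoned that the carbon-hydrogen bond at C7 would have to stretch far before any new bond could compensate. The forecaster judged the barrier from that demand. For the reaction energy the forecaster reasoned that turning a ketone into an aldehyde would cost energy. It expected the carbonyl group to lose the support of one of its two alkyl groups. It expected the change from a primary to a secondary alcohol to win back a smaller amount. The forecaster concluded that the step would be uphill.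

Now you need a convention for the numbers: the level is ωB97M-V/def2-TZVP//B3LYP-D3(BJ)/def2-SVP in the gas phase, the energies are given in electronic energy and a barrier is counted from the separated molecules, unless something else is named. How high is the saddle point? The calculation finds a barrier that comes to 30.1 kcal/mol in electronic energy above the separated molecules at ωB97M-V/def2-TZVP//B3LYP-D3(BJ)/def2-SVP in the gas phase. The blind forecast of 47.0 kcal/mol for the barrier in electronic energy above the separated molecules at ωB97M-V/def2-TZVP//B3LYP-D3(BJ)/def2-SVP in the gas phase proved 16.9 kcal/mol too high.

Now walk through the kinds of energy. Add zero-point energy and you have a barrier that comes to 27.3 kcal/mol in electronic energy with zero-point energy above the separated molecules at ωB97M-V/def2-TZVP//B3LYP-D3(BJ)/def2-SVP in the gas phase. Enthalpy brings a barrier that comes to 26.5 kcal/mol in enthalpy above the separated molecules at ωB97M-V/def2-TZVP//B3LYP-D3(BJ)/def2-SVP in the gas phase. Next comes a barrier that comes to 39.5 kcal/mol in free energy (harmonic, 1 atm) above the separated molecules at ωB97M-V/def2-TZVP//B3LYP-D3(BJ)/def2-SVP in the gas phase. Treat the low modes after Grimme and you reach a barrier that comes to 40.2 kcal/mol in free energy (low modes after Grimme, 1 atm) above the separated molecules at ωB97M-V/def2-TZVP//B3LYP-D3(BJ)/def2-SVP in the gas phase.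

For dissolved molecules the standard state of a free energy is a concentration of a mole per litre, where a gas refers to a fixed pressure. With that state you get a barrier that comes to 37.6 kcal/mol in free energy (harmonic, 1 M) above the separated molecules at ωB97M-V/def2-TZVP//B3LYP-D3(BJ)/def2-SVP in the gas phase. The low modes after Grimme then give a barrier that comes to 38.3 kcal/mol in free energy (low modes after Grimme, 1 M) above the separated molecules at ωB97M-V/def2-TZVP//B3LYP-D3(BJ)/def2-SVP in the gas phase.

From where do you count? The two partners can also start as a complex, and that zero yields a barrier that comes to 37.8 kcal/mol in electronic energy above the complex of the two partners at ωB97M-V/def2-TZVP//B3LYP-D3(BJ)/def2-SVP in the gas phase. In free energy the complex as zero yields a barrier that comes to 35.1 kcal/mol in free energy (low modes after Grimme, 1 M) above the complex of the two partners at ωB97M-V/def2-TZVP//B3LYP-D3(BJ)/def2-SVP in the gas phase.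

Where does the step lead? The step shows a reaction energy of 1.3 kcal/mol in electronic energy between the separate, relaxed molecules of the two sides at ωB97M-V/def2-TZVP//B3LYP-D3(BJ)/def2-SVP in the gas phase. The blind forecast of 4.0 kcal/mol for the reaction energy in electronic energy between the separate, relaxed molecules of the two sides at ωB97M-V/def2-TZVP//B3LYP-D3(BJ)/def2-SVP in the gas phase proved 2.7 kcal/mol too high. The path shows a reaction energy of 4.3 kcal/mol in electronic energy between the minima at the two ends of the path at ωB97M-V/def2-TZVP//B3LYP-D3(BJ)/def2-SVP in the gas phase. The geometry level shows a reaction energy of 4.2 kcal/mol in electronic energy between the minima at the two ends of the path at B3LYP-D3(BJ)/def2-SVP in the gas phase.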